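The forecaster saw only the structures, the bonds that change, the level, the medium and the question asked; it saw no number from the calculation. The reaction as drawn is `C/[N+:6]([CH2-:8])=[CH:4]/[C:5](C)=O.CNC(=O)[CH:7]=[CH2:9]>>CNC(=O)[C@@H:7]1[CH2:8][N:6](C)[C@H:4]([C:5](C)=O)[CH2:9]1`.

As drawn, from left to right, this step is a 1,3-dipolar cycloaddition of an azomethine ylide to an alkene. Partner A is `[CH2-:8]/[N+:6](C)=[CH:4]\[C:5](C)=O`, which bears C4, C5, N6 and C8, and partner B is `[CH2:9]=[CH:7]C(=O)NC`, which bears C7 and C9.

What can be read from the drawing? C4 bears the acetyl group and N6 the methyl group, while C8 is a methylene end. As drawn, N6 carries the formal positive charge and C8 the formal negative one. Partner B has the methylcarbamoyl group on C7 and a methylene end at C9. Two bonds form, C4-C9 and C8-C7. The product as drawn holds a ring of five atoms, four of them carbon and one nitrogen.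

Which new bond should be the shorter at the transition state? The forecaster reasoned that the acetyl group on C4 would make the dipole stabilized and electron-poor, and that C4 would carry most of the nucleophilic character. It reasoned that the amide carbonyl on C7 would polarize the alkene and make C9 the electrophilic site. C4-C9 should therefore be the shorter and more developed bond, while C8-C7 should trail it.

Where should the transition state lie along the path? The forecaster reasoned that new bonds forming with none breaking would release much energy, and that this should push the transition state toward the reactant side. The forecaster concluded that the transition state would be early.

What should the barrier contain? The forecaster reasoned that the entropic cost of ordering the two molecules would be largely paid in the bound complex, so that a barrier counted from there would no longer carry it.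

Now the calculation. It locates a saddle point with a single imaginary frequency of 334i cm-1, and the path has a single stage.

How long are the new bonds at that point? The optimised structure has C4-C9 at 2.47 Å at the transition state; the forecast of 2.15 Å for C4-C9 came out 0.32 Å too short. The second new bond appears in the same structure with C8-C7 at 2.21 Å. The forecast of 2.45 Å for C8-C7 came out 0.24 Å too long. For comparison, the finished ring holds C4-C9 at 1.55 Å at the product end of the path and C8-C7 at 1.56 Å.

The bond orders are of Wiberg's kind, in the IAO basis and the charges are IAO charges, at B3LYP-D3(BJ)/def2-SVP.

How far has the bonding changed at the saddle point? The two new contacts carry a bond order of 0.25 for C4-C9 at the transition state and a bond order of 0.36 for C8-C7. Within the partners, the structure has a bond order of 1.54 for C9-C7, a bond order of 1.18 for C4-C5 and a bond order of 1.35 for C8-N6. C4-C9 has made 24% of its change in bond order, and C8-C7 has made 36% of its change in bond order. The two forming bonds have made 30% of their change in bond order on average, with a synchronicity of 0.80 at the transition state. The blind forecast that the transition state would be early holds: this is an early transition state.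

Which orbital pair stands closer across the two partners? The gap from the HOMO of partner A to the LUMO of partner B at B3LYP-D3(BJ)/def2-SVP, 4.1 eV, is smaller than the gap from the HOMO of partner B to the LUMO of partner A at B3LYP-D3(BJ)/def2-SVP, 5.6 eV. How much charge has crossed at the saddle point? Partner A has given up 0.11 e of charge at the transition state, and partner B has taken up 0.11 e of charge at the transition state.

What does the step cost? Unless something else is named, an energy here is a free energy (low modes after Grimme, 1 M) at ωB97M-V/def2-TZVP on geometries from B3LYP-D3(BJ)/def2-SVP in the gas phase and a barrier is counted from the complex of the two partners. The transition state computed for this step is the exo one. Reaching the saddle point asks for distortion of both molecules: the electronic distortion energy of partner A at B3LYP-D3(BJ)/def2-SVP in the gas phase, 10.9 kcal/mol, is larger than that of partner B, 8.7 kcal/mol. Against that cost stands an electronic interaction energy of -25.4 kcal/mol between the two distorted partners at the transition state at B3LYP-D3(BJ)/def2-SVP in the gas phase. For the step as a whole, the calculation has a reaction energy of -42.0 kcal/mol at ωB97M-V/def2-TZVP//B3LYP-D3(BJ)/def2-SVP in the gas phase, in free energy (low modes after Grimme, 1 M), between the minima at the two ends of the path. The climb to the saddle point comes out as a barrier of 10.6 kcal/mol at ωB97M-V/def2-TZVP//B3LYP-D3(BJ)/def2-SVP in the gas phase, in free energy (low modes after Grimme, 1 M), above the complex of the two partners. The blind forecast of 17.0 kcal/mol for the barrier in free energy (low modes after Grimme, 1 M) above the complex of the two partners at ωB97M-V/def2-TZVP//B3LYP-D3(BJ)/def2-SVP in the gas phase came out 6.4 kcal/mol too high.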